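The forecaster could see the two drawn structures, the list of bonds that change, and the method to be used; it could see no energy, no geometry and no bond order. The reactant is `[H]/N=[C:8](/O)[C:4](C)(C)[C:9](N)=[O:5]`, in which the quaternary carbon C4 carries two methyl groups, the iminol carbon C8 and the amide carbon C9. The product is `[H]/N=[C:8](/O)[C:9]1(N)[O:5][C:4]1(C)C`, a three-membered ring made of C9, O5 and C4. Reading one structure against the other, C8 leaves C4 and ends up on C9, while the former carbonyl oxygen O5 becomes attached to C4. In terms of bonds, C9-C8 forms, C4-O5 forms and C4-C8 breaks, and the carbonyl bond C9-O5 drops to a single bond.

From these structures the forecaster reasoned toward a costly step. It argued that the product would give up the carbon-oxygen double bond of the amide while taking on a small ring. The forecaster thought that the unsaturated migrating carbon might bridge between C4 and C9 and so ease the shift somewhat. It reasoned too that the two methyl groups on C4 should support any positive character arising there as C8 departs. Against this the forecaster judged that three bonds changing at once in a tight cyclic array would leave the barrier high. Because the forecaster assumed the step to be uphill, it expected a transition state resembling the product. It pictured C4-C8 as already stretched and expected C4-O5 to be substantially formed, though still longer than an ordinary single bond.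

The geometry comes before the energy. At the saddle point the reacting atoms form a ring of four atoms: C4, C8, C9 and O5. The breaking bond starts with C4-C8 at 1.53 Å at the reactant end of the path, and the optimised saddle point has C4-C8 at 2.39 Å at the transition state. On this distance, the forecast of 2.05 Å for C4-C8 is 0.34 Å shorter than the calculated value. The ring-closing contact is the next one to ask about. The same structure shows C4-O5 at 2.32 Å, to be set beside C4-O5 at 1.44 Å at the product end of the path. The blind forecast of 1.85 Å for C4-O5 at the transition state is 0.47 Å shorter than the calculated value. The migration terminus completes the set of distances, with C9-C8 at 1.66 Å against C9-C8 at 1.51 Å at the product end of the path.

How far each bond has come is a question for the bond orders. For what follows, charges are IAO charges and bond orders are Wiberg bond orders in the IAO basis, at B3LYP-D3(BJ)/def2-SVP. In that analysis C4-C8 has covered 92% of the way to its product bond order at the transition state, and C9-C8 has covered 75% of the way to its product bond order. For the closure onto oxygen, C4-O5 has covered 18% of the way to its product bond order. As a measure over the whole event, the three forming and breaking bonds have made 61% of their change in bond order on average. Where this places the saddle point along the path is answered directly: the blind forecast that the transition state would be late holds: the transition state is late.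

The sequence can be stated for two pairs of bonds only. Along the path C4-O5 lags behind C4-C8, and along the path C4-O5 lags behind C9-C8. The charges at the two atoms that have yet to join can be followed from the reactant. The quaternary carbon goes from a charge of -0.04 e on C4 at the reactant end of the path to a charge of 0.25 e on C4 at the transition state. The oxygen goes from a charge of -0.49 e on O5 at the reactant end of the path to a charge of -0.67 e on O5 at the transition state.

There remains the height of the step. By way of convention, unless something else is named, an energy here is an electronic energy at ωB97M-V/def2-TZVP on geometries from B3LYP-D3(BJ)/def2-SVP in the gas phase, and a barrier is counted from the minimum at the reactant end of the path. The products side is reached with a reaction energy of 34.1 kcal/mol in electronic energy between the minima at the two ends of the path at ωB97M-V/def2-TZVP//B3LYP-D3(BJ)/def2-SVP in the gas phase. The calculation gives a barrier of 87.8 kcal/mol in electronic energy above the minimum at the reactant end of the path at ωB97M-V/def2-TZVP//B3LYP-D3(BJ)/def2-SVP in the gas phase. Regarding that quantity, the blind forecast of 57.0 kcal/mol for the barrier in electronic energy above the minimum at the reactant end of the path at ωB97M-V/def2-TZVP//B3LYP-D3(BJ)/def2-SVP in the gas phase lies 30.8 kcal/mol under the calculated value.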